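What happens to the atoms when this sulfur compound rearranges, and what does the step cost?

Let us begin with the drawing: `CS[C:1](=[S:9])[O:3][CH2:2]/[CH:7]=[CH:4]/c1ccccn1>>CS[C:1]([S:9][C@H:4](c1ccccn1)[CH:7]=[CH2:2])=[O:3]`. On the left, C1 carries a methylthio group, a double bond to S9 and a single bond to O3. O3 is joined to the methylene carbon C2, C2 is joined to C7, and C7 is double-bonded to C4. C4 carries the pyridine ring, attached through the ring carbon next to the nitrogen. On the right, S9 is bonded to C4, C7 is double-bonded to C2, and C1 is double-bonded to O3.

As drawn, from left to right, this step is a [3,3] rearrangement of an O-allylic thiono compound to the S-allylic thiolo compound, drawn as one step.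

So S9-C4 forms and O3-C2 breaks. In the same step, C1-O3 rises to a double bond, S9-C1 drops to a single bond, C2-C7 rises to a double bond and C7-C4 drops to a single bond. The drawing leaves several things open. How stretched are the two key bonds at the saddle point? Which of them moves first? Does charge gather on O3 as it leaves C2?

Take the geometry. The optimised saddle point has 2.69 Å for S9-C4 and 2.01 Å for O3-C2 at the transition state. Set against these, the ends of the path have O3-C2 measuring 1.45 Å at the reactant end of the path and S9-C4 measuring 1.87 Å at the product end of the path. At the saddle point the reacting atoms form a ring of six atoms, in a boat shape.

How far has each bond travelled? The charges are IAO charges and the bond orders are of Wiberg's kind, in the IAO basis, at B3LYP-D3(BJ)/def2-SVP. O3-C2 has covered 63% of the way to its product bond order at the transition state, and S9-C4 has covered 26% of the way to its product bond order. Along the path S9-C4 lags behind O3-C2. The transition state is central, and the path runs in one stage.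

Now the question about charge. The calculation has O3 with a charge of -0.29 e at the reactant end of the path and O3 with a charge of -0.40 e at the transition state. Beside these stand S9 with a charge of -0.21 e at the reactant end of the path and S9 with a charge of -0.21 e at the transition state.

How high is the climb? The setting, unless another is named: free energy (harmonic, 1 M), ωB97M-V/def2-TZVP//B3LYP-D3(BJ)/def2-SVP, the gas phase, with a barrier measured from the reactant at its lowest located minimum. The calculation gives a barrier of 29.2 kcal/mol at ωB97M-V/def2-TZVP//B3LYP-D3(BJ)/def2-SVP in the gas phase, in free energy (harmonic, 1 M), above the reactant at its lowest located minimum.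

And where does the step end? The computed path closes with a -11.8 kcal/mol reaction energy at ωB97M-V/def2-TZVP//B3LYP-D3(BJ)/def2-SVP in the gas phase, in free energy (harmonic, 1 M), between the reactant and the product, each at its lowest located minimum.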